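The drawn structures already say much about this case. In `CC[C:3]#[N+:7][CH2-:5]` an ethyl group sits on C3, N7 bears the formal positive charge, and C5 is a methylene end with the formal negative charge. In `FC(F)[C:8]1=[CH:6]CCC1` the double bond joins C8, which carries the difluoromethyl group, to C6, which carries one hydrogen. Each of these two alkene carbons is also bonded to a ring methylene. The ring of this alkene has five carbons.

Two orientations are open to this pair. The first is drawn as `CC[C:3]#[N+:7][CH2-:5].FC(F)[C:8]1=[CH:6]CCC1>>CC[C:3]1=[N:7][CH2:5][C@:8]2(C(F)F)CCC[C@H:6]12`: C3-C6 forms and C5-C8 forms. The difluoromethyl-bearing carbon C8 is thus bonded to the unsubstituted carbon C5, and this will be called the unsubstituted-carbon path. The second is drawn as `CC[C:3]#[N+:7][CH2-:5].FC(F)[C:8]1=[CH:6]CCC1>>CC[C:3]1=[N:7][CH2:5][C@H:6]2CCC[C@@:8]12C(F)F`: C3-C8 forms and C5-C6 forms. Here C8 is bonded to C3, which bears the ethyl group, and this will be called the substituted-carbon path. On either path C6-C8 drops to a single bond. Each product holds a new five-membered ring fused to the original ring. C3 is doubly bonded to N7 in both products, and C8 carries no hydrogen in either of them. The two products differ in the neighbour of C8 within the new ring.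

The forecaster reasoned that bond making would be governed by the highest occupied orbital of the ethyl-bearing partner meeting the lowest empty orbital of the alkene. It reasoned that the larger occupied coefficient would sit on C3. The forecaster thought that the difluoromethyl group would leave the larger empty coefficient on C6. Matching large with large would then put C3 onto C6 and C5 onto C8. The forecaster judged that the compact methylene end C5 would reach C8 more readily than C3, and that the ethyl group on C3 would press against the difluoromethyl group on the other path. The forecaster expected that these two arguments would reinforce each other and that the unsubstituted-carbon path would have the clearly lower barrier.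

Energies are given in electronic energy at ωB97M-V/def2-TZVP//B3LYP-D3(BJ)/def2-SVP in the gas phase and a barrier is counted from the separated molecules, unless something else is named. On the two barriers, the blind forecast that the difluoromethyl-bearing carbon at unsubstituted carbon path would have the lower barrier does not hold: the barrier in electronic energy above the separated molecules at ωB97M-V/def2-TZVP//B3LYP-D3(BJ)/def2-SVP in the gas phase on the difluoromethyl-bearing carbon at substituted carbon path, 3.7 kcal/mol, and that on the difluoromethyl-bearing carbon at unsubstituted carbon path, 4.2 kcal/mol, are about the same.

The geometries of the two saddle points come next. On the unsubstituted-carbon path the optimised structure has 2.41 Å for C3-C6 and 2.58 Å for C5-C8 at the transition state of the difluoromethyl-bearing carbon at unsubstituted carbon path. By bond order is meant the Wiberg bond order in the IAO basis, at B3LYP-D3(BJ)/def2-SVP. C3-C6 has covered 23% of the way to its product bond order at the transition state of the difluoromethyl-bearing carbon at unsubstituted carbon path, and C5-C8 has covered 19% of the way to its product bond order.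

The substituted-carbon path shows 2.45 Å for C3-C8 and 2.55 Å for C5-C6 at the transition state of the difluoromethyl-bearing carbon at substituted carbon path. C3-C8 has covered 20% of the way to its product bond order, and C5-C6 has covered 22% of the way to its product bond order.

Set side by side, the barrier in electronic energy above the separated molecules at ωB97M-V/def2-TZVP//B3LYP-D3(BJ)/def2-SVP in the gas phase of the difluoromethyl-bearing carbon at unsubstituted carbon path and that of the difluoromethyl-bearing carbon at substituted carbon path lie 0.5 kcal/mol apart, which counts as about the same. The difluoromethyl-bearing carbon at substituted carbon path and the difluoromethyl-bearing carbon at unsubstituted carbon path lie too close to name a winner.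

How do the two saddle points stand along their paths? The transition state is early in both paths. For the pair of new bonds on each path, C3-C6 and C5-C8 are about equally far along at the transition state of the difluoromethyl-bearing carbon at unsubstituted carbon path, and C5-C6 and C3-C8 are about equally far along at the transition state of the difluoromethyl-bearing carbon at substituted carbon path.

Next come the products of the two paths, and the reaction energy in electronic energy between the separate, relaxed molecules of the two sides at ωB97M-V/def2-TZVP//B3LYP-D3(BJ)/def2-SVP in the gas phase on the difluoromethyl-bearing carbon at substituted carbon path, -79.6 kcal/mol, is higher than that on the difluoromethyl-bearing carbon at unsubstituted carbon path, -80.8 kcal/mol. Beside these stands a second pair of barriers: the barrier in electronic energy above the separated molecules at B3LYP-D3(BJ)/def2-SVP in the gas phase on the difluoromethyl-bearing carbon at substituted carbon path, -0.2 kcal/mol, and that on the difluoromethyl-bearing carbon at unsubstituted carbon path, 0.6 kcal/mol, are about the same.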